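Start with what sits on the reacting atoms. In the ring of `COC(=O)[c:9]1nc[cH:1][n:2][n:5]1` the ester group stands on C9, and C9 is bonded to N5 and to the third ring nitrogen, which carries no label. C1 has a hydrogen and no other group, and it is bonded to N2. N2 and N5 are bonded to each other, so the two labelled ring nitrogens lie side by side, with C9 on one flank and C1 on the other. In the alkyne `[CH:4]#[C:3]SC` a sulfur with a methyl group stands on C3, and C4 has a hydrogen. The reaction as drawn is `COC(=O)[c:9]1nc[cH:1][n:2][n:5]1.CS[C:3]#[CH:4]>>COC(=O)[c:9]1nc[cH:1][cH:4][c:3]1SC.[N:2]#[N:5]`.

Read from the drawing, C9 joins C3 and C1 joins C4, so C9-C3 and C1-C4 are the new bonds. C9-N5 and N2-C1 break, and N2 and N5 leave as `N#N`. What stays is the six-membered ring `COC(=O)[c:9]1nc[cH:1][cH:4][c:3]1SC`, with the ester group on C9 and the sulfur group on C3, two ring atoms bonded to each other.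

The step drawn here, read from left to right, is a Diels-Alder reaction of a triazine or pyridazine with an alkyne in which dinitrogen leaves in the same kinetic step. From the saddle point the path followed at this level leads down to the aromatic ring and dinitrogen and passes the bicyclic adduct's geometry without stopping at a minimum.

In what comes, by bond order is meant the Wiberg bond order in the IAO basis, by charge the IAO charge. Here the level is B3LYP-D3(BJ)/def2-SVP in the gas phase, energies are told in electronic energy and a barrier is measured from the complex of the two partners, save where something else is named.

Take the two pairs that have to join, C1 with C4 and C9 with C3, and the two bonds that have to break. 1% of the way along the stretch of the path in which the bonds change, the electronic energy at B3LYP-D3(BJ)/def2-SVP in the gas phase lies 16.5 kcal/mol above the complex of the two partners; C9-C3 measures 2.84 Å (bond order 0.06), C1-C4 measures 2.30 Å (0.15), C9-N5 measures 1.34 Å (1.39), N2-C1 measures 1.35 Å (1.40).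

Where does the transition state lie on this stretch? The transition state is reached at 15% of the stretch of the path in which the bonds change. How high is it? The calculation puts it at a barrier of 23.6 kcal/mol above the complex of the two partners, in electronic energy at B3LYP-D3(BJ)/def2-SVP in the gas phase. Beside it stands a barrier of 28.6 kcal/mol above the complex of the two partners, in electronic energy at ωB97M-V/def2-TZVP//B3LYP-D3(BJ)/def2-SVP in the gas phase.

How far have the four bonds come at that saddle point? At the transition state the four forming and breaking bonds stand, on average, at 19% of their change in bond order; under 40% counts as early and over 60% as late, so it is early; the per cent of the stretch measures something else, the place on the way. Which of the two new bonds has come further there? C1-C4 is further along than C9-C3 at the transition state.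

Do the bonds change together or one after the other? Along the path C1-C4 changes before C9-C3, and along the path C9-C3 changes before C9-N5. The path runs in two stages through a single transition state, with no minimum between them. And the two bonds that break, how do they go relative to each other? Along the path N2-C1 and C9-N5 change together. At what place on the stretch does each of C1-C4, C9-C3 and C9-N5 reach its midpoint? C1-C4 reaches half of its change at 22% of the stretch of the path in which the bonds change; C9-C3 reaches half of its change at 47% of that stretch; C9-N5 reaches half of its change at 68% of that stretch.

Now return to C9-N5 and N2-C1, the two bonds that break, and to C9-C3 and C1-C4 beside them. 100% of the way along the stretch of the path in which the bonds change, the electronic energy at B3LYP-D3(BJ)/def2-SVP in the gas phase lies 63.8 kcal/mol below the complex of the two partners; C9-C3 measures 1.42 Å (bond order 1.29), C1-C4 measures 1.40 Å (1.38), C9-N5 measures 2.25 Å (0.10), N2-C1 measures 2.34 Å (0.08).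

At 100% of that stretch the path is not yet at its end: the energy there lies 30.7 kcal/mol above the minimum at the product end of the path. The calculation gives a reaction energy of -94.5 kcal/mol between the minima at the two ends of the path, in electronic energy at B3LYP-D3(BJ)/def2-SVP in the gas phase.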